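`c1ccc([C:9]2=[CH:7][CH2:4]C[CH2:5]2)nc1`

A pyridine ring sits on C9, joined through the carbon next to its nitrogen, and C9 is bonded to both C5 and C7: `c1ccc([C:9]2=[CH:7][CH2:4]C[CH2:5]2)nc1>>c1ccc([C:9]2=[CH:5]C[CH:4]=[CH:7]2)nc1.[H][H]`. As drawn, from left to right, this step is a loss of dihydrogen from a five-membered ring (a 1,4-elimination across the ring).

The reactant, `[CH:7]1=[C:9](c2ccccn2)[CH2:5]C[CH2:4]1`, is a cyclopentene with that pyridine ring as its one substituent. Going round the five-membered ring: C9, C7, C4, a methylene carbon with no label, C5, and back to C9. C9-C7 is the ring's double bond. C9 carries no hydrogen, and C7 carries one. C4 is a methylene carbon beside C7, with H4 and a second hydrogen that has no label. C5 is a methylene carbon beside C9, with H5 and likewise a second hydrogen with no label. Each of these two carbons therefore stands next to one end of the double bond. On one side of the ring, C4 and C5 are linked through the unlabelled methylene carbon; on the other side, through C7 and C9. The pyridine nitrogen is two bonds away from C9, and C4, C5 and C7 carry only hydrogen and ring carbons.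

In this step H5-C5 and C4-H4 break, and H5-H4 forms. C5-C9 rises to a double bond, C7-C4 rises to a double bond, and C9-C7 drops to a single bond. The ring product, `[CH:4]1=[CH:7][C:9](c2ccccn2)=[CH:5]C1`, is a cyclopentadiene with one hydrogen each on C5 and C4, and the other product is dihydrogen, `[H][H]`.

Electronic energies in the gas phase, barriers from the reactant at its lowest located minimum; both levels on geometries from B3LYP-D3(BJ)/def2-SVP. This step's barrier is 61.1 kcal/mol at B3LYP-D3(BJ)/def2-SVP and 61.3 kcal/mol at B3LYP-D3(BJ)/def2-TZVP: it moves by +0.2 kcal/mol. Among the 149 steps of its class computed alike the median move is +0.9 kcal/mol; between +0.3 kcal/mol and +1.7 kcal/mol lie eight of ten: this step lies under the lower end of that span. In eight of ten or more of these steps the class's median, added to the barrier at B3LYP-D3(BJ)/def2-SVP, gave the barrier at B3LYP-D3(BJ)/def2-TZVP to within 0.8 kcal/mol: on a next step of the class computed alike allow for that much. Held against this step: the sum, 62.0 kcal/mol, lies 0.7 kcal/mol from the barrier at B3LYP-D3(BJ)/def2-TZVP, 61.3 kcal/mol: inside the allowance.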